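In the reactant `C[N:7](N[C:9](O)=[O:8])[CH:4]=O` the nitrogen N7 carries three groups: a methyl group, the formyl carbon C4 and the second nitrogen of the hydrazine unit. That second nitrogen bears one hydrogen and is bonded to C9, the carbon of a carbamic acid group, which holds a hydroxyl group and the doubly bonded oxygen O8. The two nitrogens thus link a formyl group on one side and an acid carbonyl on the other.

The product `C[N:7]1N[C:9]1(O)[O:8][CH:4]=O` shows what has to happen. N7-C9 forms, and with the hydrazine nitrogen between these atoms a three-membered ring of two nitrogens and one carbon closes. N7-C4 breaks, so the formyl group leaves the nitrogen. C4-O8 forms, and the formyl group ends up on the former carbonyl oxygen as a formate ester. C9-O8 drops to a single bond. C9 ends with four single bonds: to N7, to the other nitrogen, to the hydroxyl oxygen and to O8.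

At the saddle point the reacting atoms N7, C9, O8 and C4 form a ring of four atoms. The saddle point and the minima on both sides of it were optimised at B3LYP-D3(BJ)/def2-SVP in the gas phase; every other level enters as a single point on those geometries. How high is the barrier of this formyl shift with ring closure, and how much does the number move when the level changes?

For the convention, energies are given in electronic energy at B3LYP-D3(BJ)/def2-SVP in the gas phase, unless something else is named, and a barrier is counted from the minimum at the reactant end of the path.

The shifts are taken one level after another, beginning with the level that keeps the basis set of the geometry. In the calculation, going from B3LYP-D3(BJ)/def2-SVP to B3LYP/def2-SVP//B3LYP-D3(BJ)/def2-SVP, in electronic energy in the gas phase, moves the barrier, counted from the minimum at the reactant end of the path, by 0.3 kcal/mol, which counts as about the same. The next level has another functional and another basis set: going from B3LYP-D3(BJ)/def2-SVP to M06-2X/def2-TZVP//B3LYP-D3(BJ)/def2-SVP, in electronic energy in the gas phase, lowers the barrier, counted from the minimum at the reactant end of the path, by 5.1 kcal/mol. For the last of the levels, going from B3LYP-D3(BJ)/def2-SVP to ωB97M-V/def2-TZVP//B3LYP-D3(BJ)/def2-SVP, in electronic energy in the gas phase, lowers the barrier, counted from the minimum at the reactant end of the path, by 5.2 kcal/mol.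

The barriers themselves come in the same order. Computed for this saddle point, the barrier in electronic energy above the minimum at the reactant end of the path in the gas phase, always with the saddle point and the minima on both sides as optimised at B3LYP-D3(BJ)/def2-SVP, comes to 82.6 kcal/mol at B3LYP-D3(BJ)/def2-SVP, 82.9 kcal/mol at B3LYP/def2-SVP, 77.5 kcal/mol at M06-2X/def2-TZVP and 77.4 kcal/mol at ωB97M-V/def2-TZVP.

What does the step cost between its two minima? The geometry's own level yields a 52.5 kcal/mol reaction energy in electronic energy between the minima at the two ends of the path at B3LYP-D3(BJ)/def2-SVP in the gas phase. The single points on the same structures give a 52.3 kcal/mol reaction energy in electronic energy between the minima at the two ends of the path at B3LYP/def2-SVP//B3LYP-D3(BJ)/def2-SVP in the gas phase. Next comes a 44.9 kcal/mol reaction energy in electronic energy between the minima at the two ends of the path at M06-2X/def2-TZVP//B3LYP-D3(BJ)/def2-SVP in the gas phase. The series closes with a 46.2 kcal/mol reaction energy in electronic energy between the minima at the two ends of the path at ωB97M-V/def2-TZVP//B3LYP-D3(BJ)/def2-SVP in the gas phase.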